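A: The ring of `O=[C:4]1[CH2:5][C@:6](c2ccccc2)(C2CCC2)[O:2]1` is four-membered, a lactone with its carbonyl carbon at C4. Next to C4 stands C5, a plain methylene with two hydrogens. C6 is bonded to four groups: a phenyl group, a cyclobutyl group, C5 and the ring oxygen O2. O2 closes the ring back to C4.

B: And the two sides of the step?

A: With labels, the step runs `O=[C:4]1[CH2:5][C@:6](c2ccccc2)(C2CCC2)[O:2]1>>O=[C:4]=[CH2:5].c1ccc([C:6](C2CCC2)=[O:2])cc1`.

B: What class does that put it in?

A: As drawn, from left to right, this step is a [2+2] cycloreversion of a beta-lactone to a ketene and a carbonyl compound.

B: Then go through the bonds.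

A: C5-C6 breaks and O2-C4 breaks, so the ring comes apart into two molecules. C5-C4 rises to a double bond, and C6-O2 rises to a double bond. C4 and C5 leave in `C=C=O`, and C6 and O2 leave in `[O:2]=[C:6](c1ccccc1)C1CCC1`, which keeps the phenyl and cyclobutyl groups on C6.

B: Where were the structures found?

A: The saddle point and the minima on both sides were optimised at B3LYP-D3(BJ)/def2-SVP in the gas phase. Each other level is a single point on those geometries.

B: So what is open? How high is the saddle point above the lactone at that level? What does a single point at B3LYP/6-31G(d) do to the barrier, and what does one at M06-2X/def2-TZVP do?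

A: For the energies, barriers are counted from the reactant at its lowest located minimum; unless something else is named they are given in electronic energy, in the gas phase, at B3LYP-D3(BJ)/def2-SVP. Take B3LYP/6-31G(d) first. In electronic energy in the gas phase, the change from B3LYP-D3(BJ)/def2-SVP to B3LYP/6-31G(d)//B3LYP-D3(BJ)/def2-SVP moves the barrier, counted from the reactant at its lowest located minimum, by 0.4 kcal/mol, which counts as about the same.

B: And the remaining level?

A: In electronic energy in the gas phase, the change from B3LYP-D3(BJ)/def2-SVP to M06-2X/def2-TZVP//B3LYP-D3(BJ)/def2-SVP raises the barrier, counted from the reactant at its lowest located minimum, by 5.7 kcal/mol.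

B: Now the barriers themselves, in that order.

A: With the saddle point and the minima on both sides kept as optimised at B3LYP-D3(BJ)/def2-SVP, the barrier in electronic energy above the reactant at its lowest located minimum in the gas phase comes to 46.5 kcal/mol at B3LYP-D3(BJ)/def2-SVP, 46.9 kcal/mol at B3LYP/6-31G(d) and 52.1 kcal/mol at M06-2X/def2-TZVP.

B: What about the two sides of the step, each molecule relaxed by itself? What is the reaction energy at the level of the geometries?

A: The calculation has a reaction energy in electronic energy between the separate, relaxed molecules of the two sides at B3LYP-D3(BJ)/def2-SVP in the gas phase that comes to 26.6 kcal/mol.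

B: And at the two single-point levels?

A: The first entry is a reaction energy in electronic energy between the separate, relaxed molecules of the two sides at B3LYP/6-31G(d)//B3LYP-D3(BJ)/def2-SVP in the gas phase that comes to 21.5 kcal/mol. The second entry is a reaction energy in electronic energy between the separate, relaxed molecules of the two sides at M06-2X/def2-TZVP//B3LYP-D3(BJ)/def2-SVP in the gas phase that comes to 26.4 kcal/mol.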